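`[Rh+2:1]<-1<-2<-3<-4([O:2]C(=[O:4])C)(<-[n:5]5c6-c(cc(c(c6)NCC)=O)n(-c6ccccc6)nc5-c5cccc[cH:6]5)<-[cH]5[cH]1[cH-]2[cH]4[cH]53`

Begin with the groups beside Rh1, in the step drawn here. `[Rh+2:1]<-1<-2<-3<-4([O:2]C(=[O:4])C)(<-[n:5]5c6-c(cc(c(c6)NCC)=O)n(-c6ccccc6)nc5-c5cccc[cH:6]5)<-[cH]5[cH]1[cH-]2[cH]4[cH]53>>[Rh+2:1]<-1<-2<-3<-4<-5(<-[cH]6[cH]1[cH]4[cH]2[cH-]63)([c:6]1ccccc1-c1[n:5]5c2-c(cc(c(NCC)c2)=O)n(n1)-c1ccccc1)<-[O:2]=C([OH:4])C` What sits on the metal? The ligands on Rh1 at the start include cyclopentadienyl and acetate, and N5 of the fused heterocycle is bonded there too. The carbon beside N5 carries a phenyl ring, and C6, with H6 on it, is an ortho position of that ring. What is the event? The change drawn is a metalation of an aromatic carbon by rhodium, with the proton passed to a bound carboxylate. As drawn, Rh1-C6 and H6-O4 form, and C6-H6 breaks. At the start C6 is within reach of Rh1, a contact that is not drawn. The start is the form with one carboxylate arm free, and the cost of getting there from the chelate is not counted. The system bears one positive charge overall, and the counterion was left out. Behind the coordinates and energies stands OrbMol v2, which is a neural network potential.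

The forecast was made blind, from the drawing, the type of step and a note on the start, with no number in hand. The forecaster read the contact at C6 as a pre-organised minimum, with the price of freeing an acetate arm and bringing the arene to the metal already paid, and took the barrier to cover only the proton's passage to O4. The bare cyclopentadienyl ring left the cationic metal electrophilic and uncrowded, the electron-rich heterocycle made N5 a firm anchor, and the forming metallacycle seemed to carry little strain. With no strong acidifying group on an ordinary aryl position, the forecaster settled on a moderate barrier. The saddle point was pictured as fairly late in the proton transfer, with the metal-carbon bond almost formed and the hydrogen shared between C6 and O4 in the metal's vicinity. For the end, the forecaster set a strong rhodium-aryl bond against the lost ionic attraction between metal and carboxylate, with a weakly held acetic acid left on O2. That balance pointed to a step near thermoneutral and slightly downhill.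

What did the calculation find? Follow the new metal-carbon bond first. In the first minimum Rh1-C6 is 2.48 Å, at the saddle point 2.18 Å, in the second minimum 2.02 Å. And the hydrogen in transit? In the first minimum C6-H6 is 1.09 Å, at the transition state 1.28 Å, and at the saddle point H6-O4 is 1.39 Å, in the second minimum 0.98 Å. Now hold the forecast against the saddle point. The guess for Rh1-C6 at the saddle point, 2.15 Å, proved 0.03 Å too short, and the guess of 1.33 Å for C6-H6 in the transition state ended up 0.05 Å too long. How does the proton travel? The angle C6-H6-O4 measures 168° at the saddle, and the angle O2-Rh1-C6 is 101° at the saddle point. What do the other donors on the metal do? At the saddle point Rh1-O2 comes to 2.06 Å; it is 2.03 Å in the first minimum and 2.14 Å in the second minimum. Rh1-N5 moves from 2.09 Å in the first minimum to 2.10 Å in the transition structure and to 2.10 Å in the second minimum. OrbMol v2 approximates ωB97M-V/def2-TZVPD; a small network trained at that level on similar steps corrected the electronic energies. Look also at the metallacycle taking shape: the angle N5-Rh1-C6 is 78° at the saddle point and 79° in the second minimum. Gas-phase electronic energy is meant, measured from the starting form. This step has a 4.4 kcal/mol barrier. A single initial conformer underlies the barrier. Keep one caution in mind: zero-point energy is missing from the electronic energies, while a hydrogen moves in this step. And beyond the summit? The end lies 15.2 kcal/mol below the start, which leaves a barrier that comes to 19.6 kcal/mol for the way back. What became of the two energy forecasts? The guess for the barrier, 9.5 kcal/mol, ended up 5.1 kcal/mol too high, and the guess for end minus start, -2.5 kcal/mol, turned out 12.7 kcal/mol too high.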